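`[H]/N=[CH:7]\[CH:3](N)[CH:8](C)[CH:6]=O`

C3 carries the amino group. C8 carries the methyl group. C7 is the imine carbon, and it sits on C3. C6 is the formyl carbon, and it sits on C8. C3 and C8 are bonded to each other on both sides of the reaction. That is what I have on the reacting atoms.

The reaction is `[H]/N=[CH:7]\[CH:3](N)[CH:8](C)[CH:6]=O>>[H]/N=[CH:7]\[CH:8](C)[CH:3](N)[CH:6]=O`.

Now I read the changes off the labels. C3-C6 forms. C8-C7 forms. C3-C7 breaks. C8-C6 breaks. So two bonds form and two bonds break. The amino group stays on C3 and the methyl group stays on C8. C6 goes over to C3, and C7 goes over to C8. At the transition state the reacting atoms C3, C6, C8 and C7 form a ring of four atoms.

What would one say from the structures alone? The forecaster pictured C6 and C7 trading places between C3 and C8. The forecaster reasoned that a double shift of this sort would be costly. It thought the pi systems on C6 and C7 would ease that cost. It reasoned that the amino group on C3 would draw the formyl carbon over, so C3-C6 should change ahead of C8-C6. Two ends close in energy should put the transition state near the middle of the path, so it should be central. The two migrations should be unequal, so the path should run in two stages, formyl transfer and then imine transfer. The forecaster judged the barrier from the balance of that cost and those aids.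

Now I turn to the calculation. I need the convention for the numbers. Barriers are counted from the minimum at the reactant end of the path; unless something else is named they are given in electronic energy, in the gas phase, at B3LYP-D3(BJ)/def2-SVP. By bond order is meant the Wiberg bond order in the IAO basis.

I take C3-C6 and C8-C6 as the two bonds to watch. 1% into the stretch of the path in which the bonds change, the electronic energy at B3LYP-D3(BJ)/def2-SVP in the gas phase stands at 47.6 kcal/mol above the minimum at the reactant end of the path; C3-C6 is 2.03 Å long (bond order 0.15), C8-C7 is 2.06 Å long (0.13), C3-C7 is 1.47 Å long (0.98), C8-C6 is 1.45 Å long (1.02).

Where does the transition state lie? The transition state lies at 49% of the stretch of the path in which the bonds change. The blind forecast that the transition state would be central holds: judged by how far the bond changes have come at the transition state, 48% on average (under 40% early, over 60% late), the transition state is central; the per cent of the stretch says where it lies on the way, which is another measure.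

How high is it? The calculation gives a barrier in electronic energy above the minimum at the reactant end of the path at ωB97M-V/def2-TZVP//B3LYP-D3(BJ)/def2-SVP in the gas phase that comes to 97.1 kcal/mol. Next to it stands a barrier in electronic energy above the minimum at the reactant end of the path at B3LYP-D3(BJ)/def2-SVP in the gas phase that comes to 93.5 kcal/mol. The blind forecast of 48.0 kcal/mol for the barrier in electronic energy above the minimum at the reactant end of the path at B3LYP-D3(BJ)/def2-SVP in the gas phase lies 45.5 kcal/mol under the calculated value.

Do the bonds change together or one after the other? Along the path C3-C6 and C8-C7 change together. C3-C6 reaches half of its change at 39% of the stretch of the path in which the bonds change, and C8-C6 reaches half of its change at 65% of that stretch. Concerning the sequence, the blind forecast that C3-C6 would change before C8-C6 along the path holds: along the path C8-C6 lags behind C3-C6. The forecast that the path would run in two stages does not hold: the path has a single stage.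

Next I look at C3-C7 and C8-C6. 96% into the stretch of the path in which the bonds change, the electronic energy at B3LYP-D3(BJ)/def2-SVP in the gas phase stands at 46.1 kcal/mol above the minimum at the reactant end of the path; C3-C6 is 1.46 Å long (bond order 1.00), C8-C7 is 1.48 Å long (0.99), C3-C7 is 2.07 Å long (0.11), C8-C6 is 1.97 Å long (0.20).

The point at 96% of that stretch is not the path's end: its energy stands 46.1 kcal/mol above the minimum at the product end of the path. Then comes a reaction energy in electronic energy between the minima at the two ends of the path at B3LYP-D3(BJ)/def2-SVP in the gas phase that comes to 0.0 kcal/mol.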